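The ring of atoms in which the bonds change can be read from the reaction as drawn: `FC(F)(F)[C:1]#[N+:9][O-:6].COC(=O)[C:5]#[C:7]C(F)(F)F>>COC(=O)[c:5]1[o:6][n:9][c:1](C(F)(F)F)[c:7]1C(F)(F)F`. As drawn, from left to right, this step is a 1,3-dipolar cycloaddition of a nitrile oxide to an alkyne.

The nitrile oxide `[O-:6][N+:9]#[C:1]C(F)(F)F` brings three reacting atoms in a chain. C1 carries a trifluoromethyl group and is joined by a triple bond to N9. N9 carries the formal positive charge and a single bond to O6, which carries the formal negative charge. C1 and O6 are the two ends of this chain, with N9 between them. The alkyne `COC(=O)[C:5]#[C:7]C(F)(F)F` brings two reacting atoms, C5 and C7, joined by a triple bond. Each bears one group and no hydrogen: C5 holds the methyl ester group, attached through its carbonyl carbon, and C7 holds a trifluoromethyl group. The two ends of the alkyne thus differ, and the drawn product pairs them with the ends of the nitrile oxide in one way: C1 with C7, and O6 with C5.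

At the saddle point, C1, N9, O6, C5 and C7 make up the ring of five reacting atoms. Two bonds form, C1-C7 and O6-C5, each joining an atom of the nitrile oxide to an atom of the alkyne. C1-N9 drops from a triple bond to a double bond, and C7-C5 likewise drops from a triple bond to a double bond. N9-O6 is drawn as a single bond on both sides of the arrow. New in the product is a five-membered ring of one oxygen, one nitrogen and three carbons, in which the formal charges of the nitrile oxide are gone and O6 now bears both N9 and C5.

In this class two molecules meet at the saddle point; level, geometries and harmonic frequencies: B3LYP-D3(BJ)/def2-SVP; ideal gases, 298.15 K, 1 atm each; barriers count from the separated molecules. A Gibbs free energy of activation adds to the electronic barrier the changes in zero-point energy, thermal enthalpy and, times minus the temperature, entropy. In electronic energy 6.7 kcal/mol, in free energy 22.6 kcal/mol: this reaction's correction comes to +15.9 kcal/mol. The entropy term alone comes to +15.8 kcal/mol: at the saddle point two molecules move as one unit, and free motion has turned into vibration. Over 118 counted reactions of the class: a median of +13.4 kcal/mol, +11.8 kcal/mol to +15.2 kcal/mol for four in five; here it lies over that range. A margin of 1.8 kcal/mol around the electronic barrier plus 13.4 kcal/mol took in at least four in five of these reactions: keep it for a further reaction. Here: 20.1 kcal/mol by the sum, 22.6 kcal/mol by the calculation: 2.5 kcal/mol apart, outside the margin.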